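`C1[CH:5]=[CH:8][CH:3]=[CH:9]1.CN(C)/[CH:1]=[CH:6]/C#N`

Two carbon-carbon bonds have to be made in this step: C5-C1 forms and C9-C6 forms, joining the ends of the diene `[CH:8]1=[CH:5]C[CH:9]=[CH:3]1` to the two alkene carbons of `CN(C)/[CH:1]=[CH:6]/C#N`. In the drawn structures C5-C8 drops to a single bond, C3-C9 drops to a single bond, and C1-C6 drops to a single bond, while C8-C3 rises to a double bond. No bond is broken outright. At the saddle point the reacting atoms form a ring of six atoms, in the exo arrangement, and the product is `CN(C)[C@H]1[C@H](C#N)[C@H]2C=C[C@@H]1C2`.

How high is the barrier of this one saddle point, and how does the answer depend on the kind of energy quoted and on the point from which it is counted? A convention comes first: what follows is electronic energy at ωB97M-V/def2-TZVP on geometries from B3LYP-D3(BJ)/def2-SVP in the gas phase wherever nothing else is named, with each barrier counted from the separated molecules. On that footing the calculation gives a barrier in electronic energy above the separated molecules at ωB97M-V/def2-TZVP//B3LYP-D3(BJ)/def2-SVP in the gas phase that comes to 23.4 kcal/mol.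

The kind of energy is varied next, one term at a time. With vibrational ground-state energy included, the same saddle point has a barrier in electronic energy with zero-point energy above the separated molecules at ωB97M-V/def2-TZVP//B3LYP-D3(BJ)/def2-SVP in the gas phase that comes to 25.3 kcal/mol. The enthalpy of activation is the difference in enthalpy between the transition state and the chosen starting point, that is, the electronic difference with zero-point and thermal terms added. Here it appears as a barrier in enthalpy above the separated molecules at ωB97M-V/def2-TZVP//B3LYP-D3(BJ)/def2-SVP in the gas phase that comes to 24.3 kcal/mol. What does the step to free energy do? Computed in the harmonic treatment, the result is a barrier in free energy (harmonic, 1 atm) above the separated molecules at ωB97M-V/def2-TZVP//B3LYP-D3(BJ)/def2-SVP in the gas phase that comes to 38.7 kcal/mol. Treating the low modes differently yields a barrier in free energy (low modes after Grimme, 1 atm) above the separated molecules at ωB97M-V/def2-TZVP//B3LYP-D3(BJ)/def2-SVP in the gas phase that comes to 39.0 kcal/mol. Changing the standard state of the harmonic value leaves a barrier in free energy (harmonic, 1 M) above the separated molecules at ωB97M-V/def2-TZVP//B3LYP-D3(BJ)/def2-SVP in the gas phase that comes to 36.8 kcal/mol.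

The remaining question is the starting point of the count. From where else can the same saddle point be reckoned? For this other zero the optimised structures give a barrier in electronic energy above the complex of the two partners at ωB97M-V/def2-TZVP//B3LYP-D3(BJ)/def2-SVP in the gas phase that comes to 29.5 kcal/mol.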